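The forecaster thought first of the alkene and of what kind of partner it would be for the nitrile oxide. Drawn in full, the step is `[CH:8](CN1[C@H](/C=C/c2ccccc2)c2c(CC1)cc(c(O)c2)O)=[CH2:4].C1CC([C:2]#[N+:7][O-:1])CCC1>>C1CCCCC1[C:2]1[CH2:4][C@@H:8]([O:1][N:7]=1)CN1[C@H](/C=C/c2ccccc2)c2cc(c(cc2CC1)O)O`. Read left to right, the step is a cycloaddition of a nitrile oxide to a terminal alkene. The forecaster saw the drawings, the bonds that change, the method and the questions, but no number.

In the labelled drawing, C4 is the terminal methylene carbon of the allyl group and C8 is the alkene carbon joined to the methylene on the ring nitrogen. C2 carries the cyclohexyl ring and is triply bonded to N7, which carries O1. The bonds C4-C2 and C8-O1 form, and the product carries a ring made of C4, C8, O1, N7 and C2.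

The forecaster reasoned that the lone pair on the allylic nitrogen would stay out of conjugation with the alkene. It concluded that the alkene would behave like a simple alkyl-substituted one. The forecaster also thought that the cyclohexyl group would change the electronics only a little. For the lengths, the forecaster reasoned that carbon-carbon bonding would run ahead at C4-C2. The forecaster argued that this would come from good overlap of the open alkene terminus with C2. The forecaster thought that C8-O1 would stay the longer contact, given the small and electronegative oxygen end and the substituted C8. For the barrier, the forecaster argued that bending the linear nitrile oxide unit would cost only a moderate amount of energy. It reasoned that this cost and a strongly exothermic step would keep the intrinsic electronic barrier down. The forecaster expected dispersion attraction between the two fairly large partners to lower the barrier somewhat, and it thought that the alkyl substitution on the alkene would help slightly.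

Energies and coordinates were computed with OrbMol v2 (a neural network potential). The potential approximates ωB97M-V/def2-TZVPD. A small network trained on like steps at the potential's target DFT level corrected geometries and energies alike. Gas-phase electronic energy is meant, counted from the separated molecules. The overall balance of the step is a -50.5 kcal/mol reaction energy between the isolated, relaxed molecules of the two sides. The calculation yields a barrier that comes to 10.8 kcal/mol. The blind forecast of 9.0 kcal/mol for the barrier turned out 1.8 kcal/mol too low. The path began from a single initial conformer.

The closed ring holds C4-C2 at 1.51 Å in the path's last minimum and C8-O1 at 1.44 Å at the end of the path. GFN2-xTB supplied charges and Wiberg bond orders. The two new contacts show a C4-C2 bond order of 0.28 in the transition state and a C8-O1 bond order of 0.20. The alkene carbons have a C4-C8 bond order of 1.68. Within the nitrile oxide unit stand a C2-N7 bond order of 2.10 and an N7-O1 bond order of 1.36.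

Turning to distances, the optimised saddle point has a C4-C2 length of 2.16 Å in the transition state. The guess of 2.22 Å for C4-C2 was 0.06 Å too long. The carbon-oxygen contact stands with C8-O1 at 2.28 Å at the transition state. The guess of 2.42 Å for C8-O1 came out 0.14 Å too long.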